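`[N-:3]=[N+:7]=[O:8].c1cncc([C:6]#[CH:9])c1`

Which bonds have to be made? Find O8-C9 and N3-C6 in this drawing: `[N-:3]=[N+:7]=[O:8].c1cncc([C:6]#[CH:9])c1>>c1cncc(-[c:6]2[n:3][n:7][o:8][cH:9]2)c1`. The step drawn here, read from left to right, is a 1,3-dipolar cycloaddition of nitrous oxide to an alkyne.

What do you have on the left? One molecule is the three-atom chain N3, N7, O8, drawn with a double bond from N7 to each neighbour, a formal negative charge on N3 and a formal positive charge on N7. The other is a pyridine ring with an ethynyl group on a ring carbon two bonds away from the ring nitrogen: C6 is bonded to that ring carbon and joined by a triple bond to C9, and C9 bears one hydrogen.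

What do you have on the right? You see one molecule: a pyridine ring joined by a single bond to a five-membered ring. In that new ring, C6 is bonded to N3, N3 to N7, N7 to O8, O8 to C9, and C9 to C6, and it is drawn with no formal charges.

And what has to be broken? No connection between two atoms is lost. What sits at the reacting atoms? C6 carries the pyridine ring, C9 carries its hydrogen, and N3 and O8 carry no further group.

Electronic energies in the gas phase are used throughout; both levels are run on one set of geometries, from B3LYP-D3(BJ)/def2-SVP; by reaction energy is meant the difference between the separate, relaxed molecules of the two sides. For this step the calculation gives a reaction energy of -40.3 kcal/mol at B3LYP/def2-SVP and of -44.4 kcal/mol at B3LYP-D3(BJ)/def2-SVP; the shift is -4.1 kcal/mol. Within the class, over 119 counted steps, the shift has a median of -4.3 kcal/mol, eight of ten from -6.0 kcal/mol to -3.9 kcal/mol; among those counted, this step lies inside that span. As to a further step of the class, the estimate of the reaction energy at B3LYP-D3(BJ)/def2-SVP is the value at B3LYP/def2-SVP less 4.3 kcal/mol, with a margin of 1.7 kcal/mol, as far as that span reaches from the median; the margin tells how well the one level can stand in for the other in this class, not how accurate either is. Worked on this step, -40.3 kcal/mol less 4.3 kcal/mol makes -44.6 kcal/mol; the calculation at B3LYP-D3(BJ)/def2-SVP has -44.4 kcal/mol; the two values lie 0.2 kcal/mol apart, inside the margin; taken over unchanged, the value at B3LYP/def2-SVP would lie 4.1 kcal/mol from the one at B3LYP-D3(BJ)/def2-SVP.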